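`C[N+:4](C)([CH2-:6])[CH2:8][CH2:2]CC#N`

The nitrogen N4 carries a positive formal charge and two methyl groups, and on it sit two further carbons: the methylene C6, with a negative formal charge, and the methylene C8. C8 is bonded to C2, and C2 carries H2 and a methylene group that bears the cyano group. The step as drawn is `C[N+:4](C)([CH2-:6])[CH2:8][CH2:2]CC#N>>C[N:4](C)[CH3:6].N#CC[CH:2]=[CH2:8]`. One bond forms, H2-C6, and two break, H2-C2 and C8-N4, while C2-C8 rises to a double bond. Neither product carries a formal charge. As drawn, from left to right, this step is an alpha',beta elimination of a free ammonium ylide over five centres, the ylide carbon taking the beta hydrogen, giving an alkene and a tertiary amine.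

How high does the saddle point of this step lie, and what energy separates its two sides? And how far do those numbers differ from one level of theory to another? The saddle point and the minima on both sides were optimised at B3LYP-D3(BJ)/def2-SVP, in the gas phase, and each other level below is a single point on those geometries. Barriers are counted from the reactant at its lowest located minimum; unless something else is named they are given in electronic energy, in the gas phase, at B3LYP-D3(BJ)/def2-SVP. The reference for this comparison is a 6.9 kcal/mol barrier in electronic energy above the reactant at its lowest located minimum at B3LYP-D3(BJ)/def2-SVP in the gas phase. For the two sides of the step, the calculation finds a -38.3 kcal/mol reaction energy in electronic energy between the separate, relaxed molecules of the two sides at B3LYP-D3(BJ)/def2-SVP in the gas phase.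

What does B3LYP/6-31G(d) give on the same structures? Its single points yield a 7.5 kcal/mol barrier in electronic energy above the reactant at its lowest located minimum at B3LYP/6-31G(d)//B3LYP-D3(BJ)/def2-SVP in the gas phase. For the two sides they yield a -46.2 kcal/mol reaction energy in electronic energy between the separate, relaxed molecules of the two sides at B3LYP/6-31G(d)//B3LYP-D3(BJ)/def2-SVP in the gas phase. Going from B3LYP-D3(BJ)/def2-SVP to B3LYP/6-31G(d)//B3LYP-D3(BJ)/def2-SVP, in electronic energy in the gas phase, moves the barrier, counted from the reactant at its lowest located minimum, by 0.6 kcal/mol, which counts as about the same.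

The basis set stays in place for M06-2X/6-31G(d), and the functional is another one. The barrier now stands as a 10.7 kcal/mol barrier in electronic energy above the reactant at its lowest located minimum at M06-2X/6-31G(d)//B3LYP-D3(BJ)/def2-SVP in the gas phase. The reaction energy appears as a -36.7 kcal/mol reaction energy in electronic energy between the separate, relaxed molecules of the two sides at M06-2X/6-31G(d)//B3LYP-D3(BJ)/def2-SVP in the gas phase. Going from B3LYP-D3(BJ)/def2-SVP to M06-2X/6-31G(d)//B3LYP-D3(BJ)/def2-SVP, in electronic energy in the gas phase, raises the barrier, counted from the reactant at its lowest located minimum, by 3.8 kcal/mol.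

With PBE0-D3(BJ)/def2-SVP, the basis set is that of the optimisation. The calculation arrives at an 8.0 kcal/mol barrier in electronic energy above the reactant at its lowest located minimum at PBE0-D3(BJ)/def2-SVP//B3LYP-D3(BJ)/def2-SVP in the gas phase. The two sides then stand at a -35.2 kcal/mol reaction energy in electronic energy between the separate, relaxed molecules of the two sides at PBE0-D3(BJ)/def2-SVP//B3LYP-D3(BJ)/def2-SVP in the gas phase. Going from B3LYP-D3(BJ)/def2-SVP to PBE0-D3(BJ)/def2-SVP//B3LYP-D3(BJ)/def2-SVP, in electronic energy in the gas phase, raises the barrier, counted from the reactant at its lowest located minimum, by 1.1 kcal/mol.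

There remains ωB97X-D/6-311+G(d,p), whose basis set appears at no other level here. What does it give for the same two quantities? For the saddle point the result is a 10.1 kcal/mol barrier in electronic energy above the reactant at its lowest located minimum at ωB97X-D/6-311+G(d,p)//B3LYP-D3(BJ)/def2-SVP in the gas phase. For the two sides the result is a -36.1 kcal/mol reaction energy in electronic energy between the separate, relaxed molecules of the two sides at ωB97X-D/6-311+G(d,p)//B3LYP-D3(BJ)/def2-SVP in the gas phase. Going from B3LYP-D3(BJ)/def2-SVP to ωB97X-D/6-311+G(d,p)//B3LYP-D3(BJ)/def2-SVP, in electronic energy in the gas phase, raises the barrier, counted from the reactant at its lowest located minimum, by 3.2 kcal/mol.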